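We begin with what the forecaster could see: the structures, the bonds that change, the level and the medium, and no number from the calculation. On the board we write the step as drawn: `c1ccc([CH:6]=[N+:4]=[N-:9])cc1.C[C:3]#[C:5]C(F)(F)F>>C[C:3]1=[C:5](C(F)(F)F)[N:9]=[N:4][C@H:6]1c1ccccc1`. The step drawn here, read from left to right, is a 1,3-dipolar cycloaddition of a diazo compound to an alkyne. To keep our names straight, partner A is `[N-:9]=[N+:4]=[CH:6]c1ccccc1`, which bears N4, C6 and N9, and partner B is `C[C:3]#[C:5]C(F)(F)F`, which bears C3 and C5.

Let us read the drawing. C6 carries the phenyl group and stands at one end of the diazo unit, with N4 in the middle and N9 at the other end. C3 bears the methyl group, and C5 bears the trifluoromethyl group. Two bonds form, C6-C3 and N9-C5, so a five-membered ring closes. C6-N4 drops to a single bond, and C3-C5 goes from the triple bond drawn on the left to the double bond drawn on the right.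

Now we follow the forecaster, still with no numbers on the board. The forecaster reasoned that the diazo compound should act as a nucleophilic dipole with the larger share of its high occupied orbital on C6. It reasoned that the phenyl group should raise that orbital further. The forecaster judged the alkyne to be strongly electron-poor because of the trifluoromethyl group. It expected the empty orbital of the alkyne to have its larger coefficient on C3. The forecaster concluded that the contact between C6 and C3 should dominate. The trifluoromethyl group on C5 was thought to discourage an early approach of N9. With both partners activated in complementary ways, the barrier was expected to be lower than for an unactivated alkyne. The forecaster argued that trading two pi bonds for two sigma bonds should make the step strongly exothermic. A step of that kind should have an early transition state with long forming bonds. The forecaster pictured C6-C3 as the leading bond and N9-C5 as considerably longer.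

We turn to the calculation. What follows is electronic energy at ωB97M-V/def2-TZVP on geometries from B3LYP-D3(BJ)/def2-SVP in the gas phase, with each barrier counted from the separated molecules, wherever nothing else is named. For the step as a whole, the calculation gives a -54.8 kcal/mol reaction energy at ωB97M-V/def2-TZVP//B3LYP-D3(BJ)/def2-SVP in the gas phase, in electronic energy, between the separate, relaxed molecules of the two sides. The climb comes out as a 13.6 kcal/mol barrier at ωB97M-V/def2-TZVP//B3LYP-D3(BJ)/def2-SVP in the gas phase, in electronic energy, above the separated molecules. The blind forecast of 12.0 kcal/mol for the barrier in electronic energy above the separated molecules at ωB97M-V/def2-TZVP//B3LYP-D3(BJ)/def2-SVP in the gas phase came out 1.6 kcal/mol too low, which counts as a hit.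

Next we look at the saddle point itself. The optimised structure has C6-C3 measuring 2.29 Å at the transition state. The forecast of 2.25 Å for C6-C3 came out 0.04 Å too short, which counts as a hit. On the nitrogen side, we find N9-C5 measuring 2.26 Å. The forecast of 2.60 Å for N9-C5 came out 0.34 Å too long. For scale, we write beside these C6-C3 measuring 1.51 Å at the product end of the path and N9-C5 measuring 1.43 Å.

What about the electrons? Charges are IAO charges and bond orders are Wiberg bond orders in the IAO basis, at B3LYP-D3(BJ)/def2-SVP. Between the frontier orbitals, the gap from the HOMO of partner B to the LUMO of partner A at B3LYP-D3(BJ)/def2-SVP, 6.5 eV, is larger than the gap from the HOMO of partner A to the LUMO of partner B at B3LYP-D3(BJ)/def2-SVP, 5.7 eV. As for the flow of charge, partner A has given up 0.13 e of charge at the transition state, and partner B has taken up 0.13 e of charge at the transition state.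

How far have the bonds come? Along the path the bonds change in one stage. The bond order of C6-C3 at the transition state, 0.28, and that of N9-C5, 0.25, are about the same. Inside the partners we find a bond order of 1.27 for C6-N4 at the transition state, a bond order of 2.47 for C3-C5 and a bond order of 2.30 for N9-N4. In the calculation, C6-C3 stands at 29% of its change in bond order, and N9-C5 stands at 23% of its change in bond order. The two forming bonds have made 26% of their change in bond order on average. The blind forecast that the transition state would be early holds: the transition state is early.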